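`[H]/N=[C:8]1\[CH:5]=[CH:9][CH:1]1O`

The question is how far the barrier of this ring opening is corrected, in which direction, and what margin a further step of its class calls for.

The ring of atoms in which the bonds change is a carbon ring of four members, C1, C8, C5 and C9, in the reaction `[H]/N=[C:8]1\[CH:5]=[CH:9][CH:1]1O>>N=[C:8]=[CH:5]/[CH:9]=[CH:1]/O`. A class here gathers steps in which the same bonds change; in this step a carbon-carbon bond breaks, two carbon-carbon single bonds become double bonds and a carbon-carbon double bond becomes a single bond; its fellow members are steps that start from one molecule, from a public data set, recomputed here. In the steps of one class the same bonds change and the same ones share an atom; the members have at most 10 non-hydrogen atoms.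

In the reactant `[H]/N=[C:8]1\[CH:5]=[CH:9][CH:1]1O`, C8 bears an exocyclic double bond to a nitrogen with one hydrogen, and its two ring neighbours are C5 and C1. C5 and C9 each bear one hydrogen and are joined by the ring's double bond. C1 bears one hydrogen and a hydroxyl group, and its ring neighbours are C9 and C8. C1-C8 breaks, and the ring opens. C9-C5 drops to a single bond. At the saddle point the reacting atoms C1, C8, C5 and C9 form a ring of four atoms. The product `N=[C:8]=[CH:5]/[CH:9]=[CH:1]/O` is an open chain of four carbon atoms with two new double bonds. C1-C9 rises to a double bond, and C1 is now one end of the chain, with its hydrogen and hydroxyl group. C8-C5 rises to a double bond, and C8, the other end of the chain, stands between two double bonds, one to C5 and one to the nitrogen.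

In this class one molecule passes through the saddle point; its barriers here are measured from the minimum at the reactant end of the path, at B3LYP-D3(BJ)/def2-SVP, on that level's own geometries and harmonic frequencies, the gas ideal at 1 atm, 298.15 K. To the electronic barrier are added the changes in zero-point energy and thermal enthalpy and the entropy term, which is minus the temperature times the change in entropy. A correction of -1.8 kcal/mol leads from this step's barrier of 27.0 kcal/mol in electronic energy to 25.2 kcal/mol in free energy. 35 steps of the class are counted: their median correction is -1.6 kcal/mol, and four of five run from -2.6 kcal/mol to -1.0 kcal/mol; this step's correction lies inside that range. With 1.6 kcal/mol taken off, the electronic barrier met the barrier in free energy within 1.0 kcal/mol in at least four of five counted steps; the same serves for a further step of the class. The rule's answer for this step is 25.4 kcal/mol, the calculated barrier 25.2 kcal/mol; they part by 0.2 kcal/mol: inside the margin.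

How often such an estimate holds was counted on some computed cases of the class; for further cases it may hold less often.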